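Here is the step on the board: `[Au+:1]<-1(<-[C:4](#[C:3]1C)c1c([NH2:2])ncc(c1)-c1cnc(c(c1)NS(c1ccccc1)(=O)=O)N)<-[P:5](c1ccccc1)(C)C>>[Au:1]([C:4]1=[C:3](C)[NH2+:2]c2c1cc(-c1cnc(c(c1)NS(=O)(=O)c1ccccc1)N)cn2)<-[P:5](C)(c1ccccc1)C`. We begin at the far end, at the phenyl ring on the sulfonyl group, and walk through the sulfonamide nitrogen to a pyridine ring that also carries an amino group. That ring is bonded to another pyridine ring, which holds the amino nitrogen N2 on the carbon beside the carbon bearing the alkyne. The alkyne runs from C4 to C3, with a methyl group on C3, and its carbons hold Au1 side-on. At the start Au1 holds dimethylphenylphosphine. What happens here is the closure of a five-membered ring by a neighbouring heteroatom on a gold-bound alkyne. As the drawing has it, C3-N2 forms, and Au1-C3 breaks. Both energies and geometries stem from a neural network potential named OrbMol v2. The complex bears one positive charge, and no counterion was included.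

The forecaster was given the drawing, the kind of step, the method and a note on the starting form, and no number. The forecaster reasoned that the electron-rich phosphine opposite the alkyne softened the gold somewhat, yet left a cationic centre able to polarise the triple bond, with the methyl group helping C3 bear positive charge and letting the metal slip toward C4. It judged N2 a poor nucleophile, its electrons shared with a pyridine ring whose nitrogen withdrew further, and it saw an endo closure that forced the nitrogen to reach awkwardly across a rigid frame. It reasoned that both factors pushed the barrier up. For the product it pictured an ammonium-type nitrogen cut off from the pyridine ring, with no aromatic pyrrole yet and the charge concentrated beside an electron-poor ring. That cost, with ring strain added, outweighed the gain from trading a pi bond for a sigma bond and a strong gold-vinyl bond, and the forecaster called the step mildly uphill. From an uphill step it expected a fairly late saddle point, with the new bond still unfinished and the metal slid fully onto C4.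

Now we turn to the calculation. OrbMol v2 approximates ωB97M-V/def2-TZVPD; a small network trained at this level on like steps corrected its electronic energies. Zero-point energy is left out of the electronic energies. Gas-phase electronic energy is meant, measured from the starting minimum. We find a climb of 15.6 kcal/mol to the saddle point. One starting conformer lies behind the barrier. For the barrier the guess came to 22.0 kcal/mol, 6.4 kcal/mol too high. The second minimum sits 5.4 kcal/mol below the first. For end minus start the forecast stood at 6.0 kcal/mol, 11.4 kcal/mol too high.

Next we go through the geometry on the board. Au1-C4 goes from 2.30 Å in the first minimum to 2.11 Å in the transition state and to 2.07 Å in the second minimum. C4-C3 passes from 1.23 Å in the first minimum to 1.26 Å in the transition state and to 1.34 Å in the second minimum. In the first minimum the angle Au1-C4-C3 is 74°, at the saddle point 115°, in the second minimum 135°. Au1-P5 is 2.31 Å in the first minimum, 2.30 Å at the saddle and 2.32 Å in the second minimum. The angle P5-Au1-C4 moves from 171° in the transition state to 170° in the second minimum. We finish with the forecast distances. C3-N2 is 2.32 Å at the transition state and 1.52 Å in the second minimum. On C3-N2 in the transition structure the forecaster gave 1.90 Å, which is 0.42 Å too short. Au1-C3 goes from 2.29 Å in the first minimum to 2.88 Å in the transition state and to 3.16 Å in the second minimum. On Au1-C3 at the transition state the forecaster offered 2.70 Å, which is 0.18 Å too short.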